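`CO[C:9]1=[CH:3][C:6](=O)[C@@H:4]1C`

One group is exchanged and nothing else: the substituent on C9 is methoxy in `COC1=CC(=O)[C@@H]1C` and pentafluorophenyl in `C[C@@H]1C(=O)C=C1c1c(F)c(F)c(F)c(F)c1F`. The rest of the two molecules is alike: a four-membered ring, a carbonyl group in that ring, and a methyl group on the ring carbon beside the carbonyl.

What happens to that ring? With its reacting atoms labelled, the methoxy member runs as `CO[C:9]1=[CH:3][C:6](=O)[C@@H:4]1C>>CO/[C:9]([CH:3]=[C:6]=O)=[CH:4]/C`, and the pentafluorophenyl member runs as `C[C@@H:4]1[C:6](=O)[CH:3]=[C:9]1c1c(F)c(F)c(F)c(F)c1F>>C/[CH:4]=[C:9](/c1c(F)c(F)c(F)c(F)c1F)[CH:3]=[C:6]=O`. C6-C4 breaks and the ring opens. C9-C4 rises to a double bond, C6-C3 rises to a double bond, and C3-C9 drops to a single bond.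

Where does the exchanged group stand relative to all this? C9 is no end of the breaking bond. It is joined to C3 and to C4, and C4 is an atom that loses a bond. The group stands on the atom next to one end of the breaking bond. Does the exchange touch the barrier, and in which direction? Does it move the saddle point along the path? Does it move the end of the step?

The barrier comes to the question at once. What follows is electronic energy at ωB97M-V/def2-TZVP on geometries from B3LYP-D3(BJ)/def2-SVP in the gas phase wherever nothing else is named, with each barrier counted from the reactant at its lowest located minimum. In the calculation, going from the pentafluorophenyl member to the methoxy member lowers the barrier in electronic energy above the reactant at its lowest located minimum at ωB97M-V/def2-TZVP//B3LYP-D3(BJ)/def2-SVP in the gas phase by 3.1 kcal/mol, from 33.7 kcal/mol to 30.6 kcal/mol.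

Now each member's transition state. By bond order is meant the Wiberg bond order in the IAO basis, at B3LYP-D3(BJ)/def2-SVP. The bond to look at is the one that breaks, C6-C4, beside the exchanged group. How much of its change has it made when each member stands at its saddle point? The share of its change in bond order that C6-C4 has made at the transition state of the pentafluorophenyl member, 61%, and that at the transition state of the methoxy member, 61%, are about the same.

And where on the path do the two saddle points lie? The transition state is late in both members.

The step ends in `C/C=C(\C=C=O)OC` for the methoxy member and `C/C=C(\C=C=O)c1c(F)c(F)c(F)c(F)c1F` for the pentafluorophenyl member, each with the four-membered ring gone. What energy separates each product from its ring? For these two ring openings, the reaction energy in electronic energy between the separate, relaxed molecules of the two sides at ωB97M-V/def2-TZVP//B3LYP-D3(BJ)/def2-SVP in the gas phase for the pentafluorophenyl member, 1.3 kcal/mol, is lower than that for the methoxy member, 4.8 kcal/mol.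

How do the two barriers stand at the level of the geometries themselves? The barrier in electronic energy above the reactant at its lowest located minimum at B3LYP-D3(BJ)/def2-SVP in the gas phase for the pentafluorophenyl member, 30.7 kcal/mol, is higher than that for the methoxy member, 27.3 kcal/mol.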